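`O=[C:7]=[CH:8]C(F)(F)F.COC(=O)OC[CH:5]=[O:6]`

The question is what the exchange of a methoxycarbonyloxy group for a tert-butoxy group does to the barrier and the transition state of the addition of the ketene `O=[C:7]=[CH:8]C(F)(F)F` to an aldehyde.

As drawn, the ketene has C7 as its central carbon, bonded to an oxygen and to C8, and C8 bears the trifluoromethyl group and a hydrogen. The aldehyde carbon C5 bears O6, a hydrogen and a methylene. The two aldehydes are `COC(=O)OC[CH:5]=[O:6]` and `CC(C)(C)OC[CH:5]=[O:6]`. The varied group hangs on that methylene: an oxygen bonded to a methoxycarbonyl unit in one member, an oxygen bonded to a tert-butyl group in the other. The oxygen of this group stands two bonds away from C5. The bonds C8-C5 and C7-O6 form, C8-C7 drops to a single bond and C5-O6 drops to a single bond. The drawn product holds a ring of four atoms.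

The forecaster reasoned that O6 would reach toward C7 and that C5 would carry positive charge at the saddle point. The forecaster argued that the methoxycarbonyloxy group would pull density through the methylene and weaken O6 as a nucleophile. The forecaster mistakenly thought the plain ether oxygen of the tert-butoxy group would release density and support the charge on C5; through the saturated methylene that oxygen in fact withdraws density, though less than the methoxycarbonyloxy group does. The forecaster expected the tert-butoxy member to have the lower barrier and guessed a size for the gap.

The level is ωB97M-V/def2-TZVP//B3LYP-D3(BJ)/def2-SVP in the gas phase and the energies are given in electronic energy, unless something else is named; a barrier is counted from the separated molecules. On the order of the two barriers, the blind forecast that the tert-butoxy member would have the lower barrier holds: the barrier in electronic energy above the separated molecules at ωB97M-V/def2-TZVP//B3LYP-D3(BJ)/def2-SVP in the gas phase for the tert-butoxy member, 23.2 kcal/mol, is lower than that for the methoxycarbonyloxy member, 24.9 kcal/mol. The blind forecast of 1.8 kcal/mol for the gap by which the tert-butoxy member would lie below the other, both barriers taken in electronic energy above the separated molecules at ωB97M-V/def2-TZVP//B3LYP-D3(BJ)/def2-SVP in the gas phase, came out 0.1 kcal/mol too large, which counts as a hit. In the calculation, the barrier in electronic energy above the separated molecules at ωB97M-V/def2-TZVP//B3LYP-D3(BJ)/def2-SVP in the gas phase of the methoxycarbonyloxy member lies 1.7 kcal/mol above that of the tert-butoxy member.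

What of C8-C5, the new bond at the carbon closest to the varied group? C8-C5 at the transition state of the methoxycarbonyloxy member, 2.22 Å, is shorter than that bond at the transition state of the tert-butoxy member, 2.27 Å. C7-O6 is the other new bond. By bond order is meant the Wiberg bond order in the IAO basis, at B3LYP-D3(BJ)/def2-SVP. Turning to that bond and to overall progress, the two members are about the same in the C7-O6 distance and the mean share of their change in bond order that the two forming bonds have made, all at the transition state. The transition state is early in both members.

How evenly do the two new bonds develop at these saddle points? The synchronicity at the transition state of the methoxycarbonyloxy member, 0.92, is larger than that at the transition state of the tert-butoxy member, 0.82.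

Where does the step end? At the product end, the reaction energy in electronic energy between the separate, relaxed molecules of the two sides at ωB97M-V/def2-TZVP//B3LYP-D3(BJ)/def2-SVP in the gas phase for the tert-butoxy member, -33.1 kcal/mol, is lower than that for the methoxycarbonyloxy member, -31.9 kcal/mol.

How far does the effect on the barrier hang on the level? At the geometry's own level, the barrier in electronic energy above the separated molecules at B3LYP-D3(BJ)/def2-SVP in the gas phase for the methoxycarbonyloxy member, 20.2 kcal/mol, is higher than that for the tert-butoxy member, 18.4 kcal/mol.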